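In `CN[CH:4]([OH:1])[CH:9]=[O:3]>>CN[C:4](=[O:1])[CH2:9][OH:3]`, C4 carries a methylamino group, a hydroxyl group made up of O1 and H1, and the hydrogen H4, and its fourth neighbour is C9, the carbon of an aldehyde group with O3 as its oxygen. What changes in this step is this: a carbon-hydrogen bond forms, a hydrogen-oxygen bond forms, a carbon-hydrogen bond breaks, a hydrogen-oxygen bond breaks, a carbon-oxygen single bond becomes a double bond and a carbon-oxygen double bond becomes a single bond; the class of this step holds steps that start from one molecule, taken from two public data sets and computed anew, that share one pattern of such changes with it. The sorting looks at the changing bonds and at which of them share an atom, at nothing beyond in the molecule; the members hold up to 10 non-hydrogen atoms. C4 is a hemiaminal carbon, and its oxygen O1 and the aldehyde oxygen O3 stand on neighbouring carbons. Two hydrogens change partners. The C4-H4 bond breaks and the C9-H4 bond forms, which carries H4 from the hemiaminal carbon to the aldehyde carbon. The O1-H1 bond breaks and the O3-H1 bond forms, which carries H1 from one oxygen to the other. C4-O1 rises to a double bond, and C9-O3 drops to a single bond. At the saddle point C4, H4, C9, O3, H1 and O1 form a ring of six atoms. What is new in the product `CN[C:4](=[O:1])[CH2:9][OH:3]` is an amide group at C4 and a hydroxymethyl group at C9. Barriers from the minimum at the reactant end of the path, in electronic energy, in the gas phase, on geometries optimised at B3LYP-D3(BJ)/def2-SVP. The barrier of this step: 32.0 kcal/mol at B3LYP-D3(BJ)/def2-SVP; 35.8 kcal/mol at ωB97M-V/def2-TZVP; the move, +3.8 kcal/mol. That move has a median of +3.2 kcal/mol in its class (80 steps computed alike) and runs from +1.9 kcal/mol to +5.4 kcal/mol in eight of ten: this step lies inside that span. For a next step computed alike expect the barrier at ωB97M-V/def2-TZVP within 2.2 kcal/mol of its barrier at B3LYP-D3(BJ)/def2-SVP plus the class's median: in the class itself that held for eight of ten or more of the steps. With nothing added this step's barriers at B3LYP-D3(BJ)/def2-SVP and at ωB97M-V/def2-TZVP lie 3.8 kcal/mol apart; the class's median added gives a sum of 35.2 kcal/mol, 0.6 kcal/mol away: within the allowance. This step belongs to the 80 steps counted.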